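What happens to the bonds in this step, and how far does its barrier depend on the kind of calculation?

Begin with the groups on the reacting atoms in the drawing, `N[C:9](N)=[CH:8]C[O:6][C:2](=O)O>>N[C:9](N)([C:2](=O)O)[C@H:8]1C[O:6]1`: C9 carries two amino groups and a double bond to C8, C8 carries one hydrogen and a methylene carbon, and O6 on that methylene carbon links on to C2, a carbonyl carbon with a hydroxyl group. The bonds that change in this step: a carbon-carbon bond forms, a carbon-oxygen bond forms, a carbon-oxygen bond breaks and a carbon-carbon double bond becomes a single bond; the members of its class, steps that start from one molecule, drawn from a public data set and recomputed here, share this pattern. Membership goes by the changing bonds and by which of them share an atom, not by what else the molecule bears; the largest member has 10 non-hydrogen atoms.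

The reactant is a single open chain, with the methylene carbon between C8 and O6, and neither structure carries a formal charge as drawn. In this step C2-O6 breaks and C2-C9 forms. C8-O6 forms, and C9-C8 drops to a single bond. The reacting atoms C2, C9, C8 and O6 form a ring of four atoms at the saddle point. New in the product is a three-membered ring, an epoxide, made of C8, O6 and the methylene carbon. C9 now bears C2 as a carboxylic acid carbon beside its two amino groups and C8, and C8 is a stereocentre as drawn, with O6 as its new neighbour.

Both barriers are electronic energies in the gas phase, counted from the minimum at the reactant end of the path, on geometries from B3LYP-D3(BJ)/def2-SVP. Between B3LYP-D3(BJ)/def2-SVP and ωB97M-V/def2-TZVP this step's barrier moves by -1.9 kcal/mol: from 92.5 kcal/mol to 90.6 kcal/mol. Its class, 125 steps computed alike, has a median of +0.1 kcal/mol for that change, with eight of ten from -1.9 kcal/mol to +3.1 kcal/mol: this step lies at the lower edge of that span. A small median move, +0.1 kcal/mol: the allowance is what to mind; for a next step of this class computed alike, add the class's median to its barrier at B3LYP-D3(BJ)/def2-SVP and allow 3.0 kcal/mol either way for the barrier at ωB97M-V/def2-TZVP: in the class itself that held for eight of ten or more of the steps. This step's own barriers, 92.5 kcal/mol at B3LYP-D3(BJ)/def2-SVP and 90.6 kcal/mol at ωB97M-V/def2-TZVP, differ by 1.9 kcal/mol; the sum with the median, 92.6 kcal/mol, is 2.0 kcal/mol off, within the allowance; here the barrier at B3LYP-D3(BJ)/def2-SVP taken as it is lies nearer than the sum. The 125 steps counted include this step.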